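`FC(F)(F)c1c[n:5][c:1]([N:2]=[N+:3]=[N-:4])cn1>>FC(F)(F)c1c[n:5]2[n:4][n:3][n:2][c:1]2cn1`

`FC(F)(F)Oc1c[n:5][c:1]([N:2]=[N+:3]=[N-:4])cn1>>FC(F)(F)Oc1c[n:5]2[n:4][n:3][n:2][c:1]2cn1`

The two reactions drawn here belong to one class: read from left to right, each is an azide-tetrazole ring closure.

The trifluoromethyl member and the trifluoromethoxy member share everything at the reacting end. In each, an azide chain of three nitrogens, N2, N3 and N4 in a row, is attached through N2 to C1 of a pyrazine ring, and N5 is the ring nitrogen next to C1. The end nitrogen N4 carries a formal minus charge and N3 a formal plus charge. In both reactions N5-N4 forms, and that is the one new bond drawn; no bond breaks. C1-N2 gains double-bond character, and N2-N3 loses double-bond character. The one thing changed is the group on the ring carbon opposite C1: a trifluoromethyl group, attached through carbon, in the trifluoromethyl member, and a trifluoromethoxy group, attached through oxygen, in the trifluoromethoxy member. That ring carbon is not a reacting atom and is not bonded to one: a ring carbon bearing hydrogen stands between it and N5, and the second ring nitrogen stands between it and the other ring carbon bearing hydrogen. Each product has two fused rings: a five-membered tetrazole ring of C1, N2, N3, N4 and N5, sharing C1 and N5 with the six-membered ring, which still bears its group. The formal charges of the azide are gone.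

The energies at both levels rest on the geometries optimised at B3LYP-D3(BJ)/def2-SVP; the zero of both barriers is the reactant at its lowest located minimum; the barriers are given in electronic energy, in the gas phase; no lower barrier is named where the two lie within 1.0 kcal/mol. At M06-2X/def2-TZVP the calculation gives 24.7 kcal/mol for the trifluoromethyl member and 26.4 kcal/mol for the trifluoromethoxy member; between the two lies a gap of 1.7 kcal/mol, the trifluoromethyl member being the lower. At ωB97M-V/def2-TZVP the barrier is 21.3 kcal/mol for the trifluoromethyl member and 22.9 kcal/mol for the trifluoromethoxy member; the trifluoromethyl member's is the lower by 1.6 kcal/mol. Between M06-2X/def2-TZVP and ωB97M-V/def2-TZVP the two barriers move by -3.4 kcal/mol (the trifluoromethyl member) and -3.5 kcal/mol (the trifluoromethoxy member); with its sign, as the trifluoromethoxy member's barrier less the trifluoromethyl member's, the gap reads +1.7 kcal/mol and then +1.6 kcal/mol: a move of 0.1 kcal/mol. For the 442 pairs counted in this class, which 386 reactions make up, barriers move by 3.5 kcal/mol in the median, gaps by 0.1 kcal/mol, each taken without its sign; in eight of ten pairs the gap moves by 0.1 kcal/mol at most; among the 61 pairs with a called gap at M06-2X/def2-TZVP the order is the same at ωB97M-V/def2-TZVP for 54, the other way round for none and too close to call for 7; this pair is among those counted. With a further pair of the class in view, the gap at ωB97M-V/def2-TZVP is usually found within 0.1 kcal/mol of the gap at M06-2X/def2-TZVP; the barriers themselves move at least twice as far: 3.5 kcal/mol in the median against 0.1 kcal/mol; these numbers are on the change of level alone, not on how true either level is. For this pair the gap's move is 0.1 kcal/mol: within the 0.1 kcal/mol that covers eight cases of ten; the trifluoromethyl member has the lower barrier at M06-2X/def2-TZVP and at ωB97M-V/def2-TZVP alike: the order holds.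

How often such an estimate holds was counted on some computed cases of the class; for further cases it may hold less often.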